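The question: what does the step `COC(=O)[CH:3]=[N+:5]=[N-:8].CC[CH:4]=[S:9]>>CC[C@H:4]1[N:8]=[N:5][C@H:3](C(=O)OC)[S:9]1` do to its reacting atoms, and what barrier does it have? In `COC(=O)[CH:3]=[N+:5]=[N-:8]`, C3 bears one hydrogen and a methyl ester group, joined through the carbonyl carbon, and it is double-bonded to N5; N5 carries the formal positive charge and is double-bonded to the end nitrogen N8, which carries the formal negative charge. In `CC[CH:4]=[S:9]`, C4 bears one hydrogen and an ethyl group, and it is double-bonded to S9, the sulfur of the thiocarbonyl group. As drawn, from left to right, this step is a 1,3-dipolar cycloaddition of a diazo compound to a thiocarbonyl group. Two bonds form: C3-S9 forms between the ester-bearing carbon of the diazo compound and the sulfur, and N8-C4 forms between the end nitrogen and the thiocarbonyl carbon. C3-N5 drops to a single bond. S9-C4 drops to a single bond. The new bonds close a ring through C3, S9, C4, N8 and N5 in `CC[C@H:4]1[N:8]=[N:5][C@H:3](C(=O)OC)[S:9]1`, and the formal charges on N5 and N8 are gone. C3 now bears the ester group and one hydrogen between N5 and S9; C4 bears the ethyl group and one hydrogen between N8 and S9, and both are drawn as stereocentres. In this class two molecules meet at the saddle point; level, geometries and harmonic frequencies: B3LYP-D3(BJ)/def2-SVP; ideal gases, 298.15 K, 1 atm each; barriers count from the separated molecules. To reach a free energy of activation the electronic barrier is corrected for zero-point energy, for thermal enthalpy and, through minus the temperature times its change, for entropy. This step's barrier goes from 4.9 kcal/mol in electronic energy to 18.8 kcal/mol in free energy: by +13.9 kcal/mol. The entropy term alone comes to +13.2 kcal/mol: at the saddle point two molecules move as one unit, and free motion has turned into vibration. Counted over 44 of the class's steps, the correction has a median of +14.4 kcal/mol; the middle four fifths reach from +13.7 kcal/mol to +14.9 kcal/mol; the step told here lies inside that range. With 14.4 kcal/mol added, the electronic barrier met the barrier in free energy within 0.7 kcal/mol in at least four of five counted steps; the same serves for a further step of the class. Here: 4.9 kcal/mol plus 14.4 kcal/mol makes 19.3 kcal/mol, against 18.8 kcal/mol computed: 0.5 kcal/mol apart, inside the margin.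

How often such an estimate holds was counted on some computed cases of the class; for further cases it may hold less often.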